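Which groups sit on or next to the reacting atoms in `C[C:5](=[O:6])[C:10](C1CCCC1)=[C:9]=[O:1].C[C:8]#[CH:3]>>C[c:5]1[o:6][cH:3][c:8](C)[c:9](=[O:1])[c:10]1C1CCCC1`?

The step drawn here, read from left to right, is a [4+2] cycloaddition of an alpha-oxoketene with an alkyne to a 4H-pyran-4-one.

What does the oxoketene, `C[C:5](=[O:6])[C:10](=[C:9]=[O:1])C1CCCC1`, bring to the reaction? Its reacting chain runs from O6 through C5 and C10 to C9 and O1. C5 is a ketone carbon: it bears a methyl group and a double bond to O6. C10 bears the cyclopentyl group and stands between C5 and C9, with a double bond to C9. C9 is the central ketene carbon, bonded to C10 and doubly bonded to O1, and it carries no other group.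

What does the alkyne, `[CH:3]#[C:8]C`, bring? Its triple bond joins C8 and C3. C8 bears a methyl group, and C3 is the terminal carbon with one hydrogen.

Which atoms become joined? O6, the ketone oxygen, bonds to C3, the hydrogen-bearing end of the alkyne: O6-C3 forms. C9 bonds to C8, the methyl-bearing end: C9-C8 forms. Two bonds form in this step, and none breaks.

What becomes of the bonds already present? C5-C10 rises to a double bond. O6-C5 drops to a single bond, and C10-C9 drops to a single bond as well. C3-C8 drops to a double bond.

What is new in the product, `C[c:5]1[o:6][cH:3][c:8](C)[c:9](=[O:1])[c:10]1C1CCCC1`? A six-membered ring closes, with O6 as its one ring oxygen and O1 on C9 as a carbonyl oxygen outside the ring.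

Electronic energies in the gas phase, barriers from the separated molecules; both levels on geometries from B3LYP-D3(BJ)/def2-SVP.

20.1 kcal/mol at B3LYP-D3(BJ)/def2-SVP, 26.9 kcal/mol at ωB97M-V/def2-TZVP: this step's barrier moves by +6.8 kcal/mol between the two.

Of its class 47 steps are computed alike: for them that move has a median of +7.3 kcal/mol, and eight of ten lie between +6.1 kcal/mol and +8.3 kcal/mol: this step lies inside that span.

A next step of this class computed alike: its barrier at B3LYP-D3(BJ)/def2-SVP plus the class's median, give or take 1.2 kcal/mol, is what to expect at ωB97M-V/def2-TZVP: it held in eight of ten or more of these steps.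

Held against this step: the sum, 27.4 kcal/mol, lies 0.5 kcal/mol from the barrier at ωB97M-V/def2-TZVP, 26.9 kcal/mol: inside the allowance.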